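`Fc1cc(F)cc([C:5](/[CH:8]=[CH:9]\[CH:6]=[CH2:3])=[O:2])c1`

The bonds that have to be made and broken, from C3-O2 round to C5-O2, are read off the drawn step `Fc1cc(F)cc([C:5](/[CH:8]=[CH:9]\[CH:6]=[CH2:3])=[O:2])c1>>Fc1cc(F)cc([C:5]2=[CH:8][CH:9]=[CH:6][CH2:3][O:2]2)c1`. The step drawn here, read from left to right, is a 6 pi electrocyclic ring closure. On the left stands an aryl ketone, `[CH2:3]=[CH:6]/[CH:9]=[CH:8]\[C:5](=[O:2])c1cc(F)cc(F)c1`. Its carbonyl carbon C5 carries a difluorophenyl group, with both fluorine atoms meta to the ring carbon bonded to C5, and it also carries an open carbon chain that runs through C8, C9 and C6 to C3. Double and single bonds alternate along the atoms O2, C5, C8, C9, C6 and C3: the carbonyl bond C5-O2, then C9-C8, then C3-C6 are drawn double, with C8-C5 and C6-C9 drawn single between them. The double bond C9-C8 is drawn with C5 and C6 on the same side. On the right stands `Fc1cc(F)cc(C2=CC=CCO2)c1`, whose new ring is six-membered and holds one oxygen atom and two carbon-carbon double bonds.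

One bond is new: C3-O2 forms, joining the methylene end of the chain to the carbonyl oxygen. No bond breaks outright, and five others change their order. C5-O2 drops to a single bond, and C8-C5 rises to a double bond. C9-C8 drops to a single bond, and C6-C9 rises to a double bond. C3-C6 drops to a single bond.

As for what the reacting atoms bear, C5 is the one among them that carries a group other than hydrogen, the difluorophenyl group, and that group stays on C5 from left to right. C8, C9 and C6 each bear one hydrogen atom. C3 bears two hydrogen atoms on both sides of the arrow, and in the product it is bonded to O2 and C6. O2 bears no group of its own; in the product it is bonded to C3 and C5. C5 is a ketone carbon on the left, and on the right a ring carbon bonded to O2 and doubly bonded to C8.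

Energies are electronic, at B3LYP-D3(BJ)/def2-SVP in the gas phase, counted from the minimum at the reactant end of the path; how far a bond has come means the share made of its change in Wiberg bond order between the path's two ends. 16.7 kcal/mol up to the saddle point, -6.0 kcal/mol from end to end of the path. At the saddle point C3-O2 measures 1.98 Å (bond order 0.38). At the saddle point the forming bond has come 37% of its way; its class, 174 steps computed alike, has a median of 40%, with eight of ten from 37% to 41%: this step lies at the lower edge of that span. These steps split at their median reaction energy, -22.7 kcal/mol: the more downhill half has its saddle points at a median of 41%, the other half at 39%: in this class the two halves do not part clearly; this step is of the less downhill half. Three classes computed alike, in the order of their median reaction energies, each with that median and with the median of how far the bonds have come at its saddle points: a retro-Diels-Alder loss of dinitrogen from a 3,6-dihydropyridazine to a diene, 274 steps: -31.5 kcal/mol, 38%; this step's class, 174 steps: -22.7 kcal/mol, 40%; a 1,3-dipolar cycloaddition of nitrous oxide to an alkene, 71 steps: +0.9 kcal/mol, 42%. At the more reliable ωB97M-V/def2-TZVP the median reaction energy for the 1,3-dipolar cycloaddition of nitrous oxide to an alkene would be about -5 kcal/mol in place of +0.9 kcal/mol, so over half of the steps counted for it are downhill, not uphill.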